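The forecaster could see the drawn structures and the bonds that change, and it could see no number of the calculation. The reaction as drawn is `C[N:9]([C:3](CC#N)=[O:2])[Si:7](C)(C)C>>C/[N:9]=[C:3](\CC#N)[O:2][Si:7](C)(C)C`. On the left Si7 sits on N9, which also bears a methyl group and C3. C3 carries O2 by a double bond and also bears the cyanomethyl group. On the right Si7 sits on O2. Si7-O2 forms and Si7-N9 breaks, while N9-C3 rises to a double bond and C3-O2 drops to a single bond.

The step drawn here, read from left to right, is a 1,3-shift of a silyl group from nitrogen to oxygen.

What would a reader of the drawing have to settle? The forecaster pictured silicon loosely bonded to both nitrogen and oxygen at the transition state. It reasoned that silicon would tolerate expansion of its coordination sphere, so the passage should cost less than it would for a migrating carbon. It expected the cyanomethyl group to make O2 a somewhat weaker acceptor for silicon and to raise the barrier a little. From these two effects it inferred a figure for the barrier. The forecaster expected both partial bonds to be stretched by a similar amount in a step close to thermoneutral or mildly exothermic. It reasoned that the breaking bond should be slightly longer than the forming one, because oxophilic silicon would already be drawn toward oxygen. The forecaster concluded that the transition state would be central.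

Each of these claims needs its own test, and the first concerns the shape of the path. How many stages does it have? The path has a single stage.

Where, then, does silicon stand on that path? For the bond that breaks, the calculation has Si7-N9 at 1.82 Å at the reactant end of the path, and next comes Si7-N9 at 2.07 Å at the transition state. The forecast of 2.05 Å for Si7-N9 was 0.02 Å too short, which counts as a hit.

And the bond that forms? Its reference is the product, with Si7-O2 at 1.73 Å at the product end of the path. The optimised structure of the saddle has Si7-O2 at 2.01 Å at the transition state. The forecast of 1.95 Å for Si7-O2 was 0.06 Å too short, which counts as a hit.

Distances alone leave open how much bonding is present, and how the charge is shared. A measure for both is needed. Bond orders are Wiberg bond orders in the IAO basis and charges are IAO charges, at B3LYP-D3(BJ)/def2-SVP.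

Does silicon's charge move on the way up? The calculation has Si7 with a charge of 1.20 e at the reactant end of the path and Si7 with a charge of 1.21 e at the transition state. On the atom that gives silicon up, it has N9 with a charge of -0.42 e at the reactant end of the path and N9 with a charge of -0.35 e at the transition state. On the atom that receives silicon, it has O2 with a charge of -0.49 e at the reactant end of the path and O2 with a charge of -0.53 e at the transition state.

What bonding does the migrating silicon keep at that point? The computed structure has a bond order of 0.39 for Si7-O2 and a bond order of 0.43 for Si7-N9. The backbone has to be checked as well, and there the values are a bond order of 1.55 for N9-C3 and a bond order of 1.33 for C3-O2.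

How far has the change run? Si7-O2 has covered 55% of the way to its product bond order, and Si7-N9 has covered 43% of the way to its product bond order. On average the two forming and breaking bonds stand at 49% of their change in bond order. The blind forecast that the transition state would be central holds: the transition state is central.

That leaves the cost, and a cost means nothing until its terms are fixed. Barriers are counted from the reactant at its lowest located minimum; unless something else is named they are given in electronic energy with zero-point energy, in the gas phase, at ωB97M-V/def2-TZVP//B3LYP-D3(BJ)/def2-SVP.

What is the balance between the two ends? The step comes with a reaction energy in electronic energy with zero-point energy between the separate, relaxed molecules of the two sides at ωB97M-V/def2-TZVP//B3LYP-D3(BJ)/def2-SVP in the gas phase that comes to 2.0 kcal/mol.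

Can a surrounding medium change the height? Going from the gas phase to the SMD (solvation model based on density) continuum model of acetonitrile at B3LYP-D3(BJ)/def2-SVP, in electronic energy, moves the barrier, counted from the reactant at its lowest located minimum, by 0.3 kcal/mol, which counts as about the same. Going from the gas phase to the SMD (solvation model based on density) continuum model of toluene at B3LYP-D3(BJ)/def2-SVP, in electronic energy, moves the barrier, counted from the reactant at its lowest located minimum, by 0.1 kcal/mol, which counts as about the same.

How much hangs on the choice of method, and what is the height itself? The barrier in electronic energy with zero-point energy above the reactant at its lowest located minimum in the gas phase, always with the saddle point and the minima on both sides as optimised at B3LYP-D3(BJ)/def2-SVP, comes to 19.1 kcal/mol at B3LYP-D3(BJ)/def2-SVP, 17.2 kcal/mol at B3LYP/6-31G(d), 19.0 kcal/mol at B3LYP-D3(BJ)/def2-TZVP, 19.1 kcal/mol at ωB97X-D/def2-SVP and 17.2 kcal/mol at ωB97M-V/def2-TZVP. The blind forecast of 24.0 kcal/mol for the barrier in electronic energy with zero-point energy above the reactant at its lowest located minimum at ωB97M-V/def2-TZVP//B3LYP-D3(BJ)/def2-SVP in the gas phase was 6.8 kcal/mol too high.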